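Let us look at which groups sit on the reacting atoms in `C/[N:7]=[N+:2](\C)[N-:4]c1cc(F)cc(F)c1.C[C:9]#[CH:3]>>C[N:7]1[N:2](C)[N:4](c2cc(F)cc(F)c2)[CH:3]=[C:9]1C`. N7 carries a methyl group, and so does its neighbour N2, which bears the formal positive charge. N4, at the other end of that three-nitrogen chain, bears the formal negative charge and a difluorophenyl ring. On the alkyne, C9 carries a methyl group and C3 carries a hydrogen. The two carbons of the alkyne differ, and so do the two end nitrogens.

As drawn, from left to right, this step is a 1,3-dipolar cycloaddition of an azimine to an alkyne.

Two bonds form: N7-C9 and N4-C3. As drawn, the methyl-bearing N7 meets the methyl-bearing C9, and the aryl-bearing N4 meets C3, the carbon with the hydrogen. N7-N2 drops to a single bond. C9-C3 is triple on the left of the arrow and double on the right. The product, `CC1=CN(c2cc(F)cc(F)c2)N(C)N1C`, has a five-membered ring of three nitrogens and two carbons. All three nitrogens in it keep their substituents, and the formal charges of the left side are gone.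

We have the structures; now we walk the path from the left side to the right. For this walk, energies are given in electronic energy at B3LYP-D3(BJ)/def2-SVP in the gas phase, unless something else is named, and a barrier is counted from the complex of the two partners. For the bonds, bond orders are Wiberg bond orders in the IAO basis.

We put our finger on the two gaps that have to close, N7-C9 and N4-C3: 25% into the stretch of the path in which the bonds change, the electronic energy at B3LYP-D3(BJ)/def2-SVP in the gas phase stands at 15.9 kcal/mol above the complex of the two partners; N7-C9 is 2.44 Å long (bond order 0.14), N4-C3 is 2.31 Å long (0.16).

At the top of the path the atoms to watch are still N7, C9, N4 and C3. Where does the transition state lie? The transition state lies at 44% of the stretch of the path in which the bonds change. Judged by how far the bond changes have come, the transition state is early.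

How high does it stand? The calculation gives a barrier in electronic energy above the complex of the two partners at B3LYP-D3(BJ)/def2-SVP in the gas phase that comes to 18.8 kcal/mol. Beside it we set a barrier in electronic energy above the complex of the two partners at ωB97M-V/def2-TZVP//B3LYP-D3(BJ)/def2-SVP in the gas phase that comes to 22.3 kcal/mol. The path has a single stage.

And how do N7-C9 and N4-C3 stand on the other side of the transition state? 99% into the stretch of the path in which the bonds change, the electronic energy at B3LYP-D3(BJ)/def2-SVP in the gas phase stands at 33.6 kcal/mol below the complex of the two partners; N7-C9 is 1.51 Å long (bond order 1.01), N4-C3 is 1.53 Å long (0.99). The point at 99% of that stretch is not the path's end: its energy stands 17.7 kcal/mol above the minimum at the product end of the path. The computed step comes with a -51.3 kcal/mol reaction energy in electronic energy between the minima at the two ends of the path at B3LYP-D3(BJ)/def2-SVP in the gas phase.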